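Look first at what hangs on the reacting atoms. In the diazo compound `CC[CH:6]=[N+:8]=[N-:1]`, C6 carries an ethyl group and one hydrogen, N8 has a formal plus charge, and N1, the terminal nitrogen, has a formal minus charge. In the alkyne `CC(C)[C:4]#[CH:7]`, C4 carries an isopropyl group and C7 is the open end, with one hydrogen. The product is `CC[C@H:6]1[N:8]=[N:1][CH:7]=[C:4]1C(C)C`. The step drawn here, read from left to right, is a 1,3-dipolar cycloaddition of a diazo compound to an alkyne.

Two new bonds appear on the product side: C6-C4 and N1-C7. C6-C4 joins the carbon with the ethyl group to the alkyne carbon with the isopropyl group, and N1-C7 joins the terminal nitrogen to the alkyne carbon with the hydrogen. These two bonds close a ring of five atoms: C6, N8, N1, C7 and C4. No link between labelled atoms is lost outright: C6-N8 drops to a single bond, and C4-C7, a triple bond in the alkyne, is a double bond in the product. The formal charges on N8 and N1 are gone, and the product is drawn neutral at every atom. C6 is now a stereocentre, drawn as one enantiomer. The ethyl and isopropyl groups stand on neighbouring ring atoms.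

The class is one in which two molecules become one; everything here is at B3LYP-D3(BJ)/def2-SVP in the gas phase, the geometries and harmonic frequencies too; both reaction energies are taken between the separate, relaxed molecules of the two sides, the reactant side's energy being taken off the product side's; each species counts as an ideal gas at 1 atm, 298.15 K. In electronic energy the reaction energy is -56.9 kcal/mol, in free energy -37.8 kcal/mol: this step's correction comes to +19.1 kcal/mol. The entropy term alone comes to +15.5 kcal/mol: the product is one molecule where two moved and turned freely, and that motion is now vibration; beside the entropy term stands +3.6 kcal/mol of zero-point energy and thermal enthalpy. Leaving the class aside and counting all 22,021 computed steps in which two molecules become one, none larger than 28 non-hydrogen atoms, the median of the corrections is +18.1 kcal/mol and four in five fall between +16.1 kcal/mol and +19.7 kcal/mol; where no class is known, add 18.1 kcal/mol to the electronic reaction energy and keep a margin of 2.0 kcal/mol. That count is mostly of cycloadditions, though, and a whole class of any kind can lie outside its margin, often at about 15 kcal/mol. Within the class, over 479 counted steps, the correction has its median at +17.6 kcal/mol; +15.8 kcal/mol to +19.3 kcal/mol holds four of five; this step's own correction lies inside that range. With the class known, add 17.6 kcal/mol to a further step's electronic reaction energy to get the one in free energy, with a margin of 1.8 kcal/mol (how far that range reaches from its median); both margins are on the correction between the two kinds of energy, neither on the level's own error. The coarser rule, worked on this step, gives -38.8 kcal/mol where the calculation has -37.8 kcal/mol: 1.0 kcal/mol apart, inside the coarser rule's margin of 2.0 kcal/mol. By the class's rule the estimate is -56.9 kcal/mol plus 17.6 kcal/mol, or -39.3 kcal/mol: a gap of 1.5 kcal/mol to the computed -37.8 kcal/mol, inside that rule's margin of 1.8 kcal/mol; of the two the rule by the count of molecules lands nearer.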